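Here is what the forecaster saw, and I want you to look at it with the same bare eyes: `Clc1cccc([N:4]=[N+:6]=[N-:3])c1.c1cc([C:8]#[CH:9])co1>>Clc1cccc(-[n:4]2[n:6][n:3][c:8](-c3ccoc3)[cH:9]2)c1`. The forecaster reasoned that the two new bonds need not form to the same extent. The step drawn here, read from left to right, is a 1,3-dipolar cycloaddition of an azide to an alkyne. Partner A is `[N-:3]=[N+:6]=[N:4]c1cccc(Cl)c1`, which bears N3, N4 and N6, and partner B is `[CH:9]#[C:8]c1ccoc1`, which bears C8 and C9. Read the drawing with me. N4 carries the benzene ring with its chlorine, N6 is the middle nitrogen and N3 is the free end of the chain. C9 is the alkyne end with its hydrogen, and C8 carries the furan ring. In the product, N4-C9 and N3-C8 are new bonds. The product ring has five atoms, three of them nitrogen.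

So which new bond should be the shorter one at the transition state? The forecaster argued that the bond to the terminal carbon C9 would form more easily. It expected C8 to trail, since that carbon carries the furan ring and its influence. The forecaster concluded that N4-C9 would end up a little shorter than N3-C8 at the transition state. How high should the climb be? The forecaster reasoned that the azide would have to bend and the alkyne would have to distort from linearity before the new bonds could form. It reasoned that neither partner was strongly activated, and that the reaction should be intrinsically slow. And where on the path should the saddle point sit? The forecaster judged that both forming bonds would still be long there, and that this should mark the transition state as early.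

Now open the calculation. What do you find at the saddle point? It carries a single imaginary frequency of 391i cm-1. N4-C9 makes up 36% of the stretching of the two forming bonds in the imaginary mode, and N3-C8 makes up 64% of the stretching of the two forming bonds in the imaginary mode. Start with the distances. The optimised structure has an N4-C9 distance of 2.19 Å at the transition state, and the forecast of 2.18 Å for N4-C9 is 0.01 Å shorter than the calculated value and counts as a hit. Turning to the other forming bond, the geometry has an N3-C8 distance of 2.19 Å; the forecast of 2.28 Å for N3-C8 is 0.09 Å longer than the calculated value and counts as a hit.

Before the next question you need the yardstick: bond orders are Wiberg bond orders in the IAO basis and charges are IAO charges, at B3LYP-D3(BJ)/def2-SVP. How far have the two new bonds come? The calculation finds an N4-C9 bond order of 0.27 at the transition state and an N3-C8 bond order of 0.29. What of the bonds already there? The structure keeps an N6-N3 bond order of 2.13 and a C9-C8 bond order of 2.46. On average the two forming bonds stand at 22% of their change in bond order, and the step has a synchronicity of 0.99 at the transition state. The blind forecast that the transition state would be early holds: the transition state is early.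

Now set the frontier orbitals of the two molecules side by side. The gap from the HOMO of partner A to the LUMO of partner B at B3LYP-D3(BJ)/def2-SVP, 6.1 eV, is larger than the gap from the HOMO of partner B to the LUMO of partner A at B3LYP-D3(BJ)/def2-SVP, 5.0 eV. The finished ring has an N4-C9 distance of 1.37 Å at the product end of the path and an N3-C8 distance of 1.37 Å. Energies next: energies are given in electronic energy at B3LYP-D3(BJ)/def2-TZVP//B3LYP-D3(BJ)/def2-SVP in the gas phase and a barrier is counted from the complex of the two partners, unless something else is named. For the whole step the calculation arrives at a reaction energy that comes to -59.2 kcal/mol in electronic energy between the minima at the two ends of the path at B3LYP-D3(BJ)/def2-TZVP//B3LYP-D3(BJ)/def2-SVP in the gas phase. And the climb you were asked about? On the geometries optimised at B3LYP-D3(BJ)/def2-SVP, the saddle point's and those of the minima on both sides, the barrier in electronic energy above the complex of the two partners in the gas phase comes to 19.8 kcal/mol at B3LYP-D3(BJ)/def2-SVP, 19.1 kcal/mol at B3LYP/6-31G(d), 21.1 kcal/mol at PBE0-D3(BJ)/def2-TZVP, 24.0 kcal/mol at ωB97M-V/def2-TZVP and 21.9 kcal/mol at B3LYP-D3(BJ)/def2-TZVP. The blind forecast of 24.5 kcal/mol for the barrier in electronic energy above the complex of the two partners at B3LYP-D3(BJ)/def2-TZVP//B3LYP-D3(BJ)/def2-SVP in the gas phase lies 2.6 kcal/mol over the calculated value.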